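At the reactant end of the path stands `CC(=O)[C@:9]1(C)[CH2:6][CH:5]=[N:7]1`, a four-membered ring. Going round it, C9 is bonded to C6, C6 to C5, C5 to N7 and N7 back to C9. C9 is a stereocentre and carries a methyl group and an acetyl group in addition to its two ring bonds. C6 is a methylene group, C5 bears one hydrogen, and the one double bond of the ring joins C5 to N7. The reaction as drawn is `CC(=O)[C@:9]1(C)[CH2:6][CH:5]=[N:7]1>>CC(=O)/[C:9](C)=[N:7]/[CH:5]=[CH2:6]`. The step drawn here, read from left to right, is a four-electron ring opening of a 1-azetine.

On the right-hand side no ring remains. N7 links two carbon fragments: C9, which still bears the methyl and acetyl groups, and a vinyl group made up of C5 and C6. Reading the two sides against each other, C6-C9 breaks, so the ring is lost. N7-C9 rises to a double bond. C6-C5 rises to a double bond. C5-N7 drops to a single bond. The acetyl group is drawn alike on both sides.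

Unless something else is named, an energy here is an electronic energy at B3LYP-D3(BJ)/def2-SVP in the gas phase and a barrier is counted from the minimum at the reactant end of the path. By bond order is meant the Wiberg bond order in the IAO basis, by charge the IAO charge. The path runs in one stage. The bond to look at along the path is C6-C9. 26% of the way along the stretch of the path in which the bonds change, the electronic energy at B3LYP-D3(BJ)/def2-SVP in the gas phase lies 28.0 kcal/mol above the minimum at the reactant end of the path; C6-C9 measures 2.00 Å (bond order 0.76).

Where does the transition state lie? 47% of the stretch of the path in which the bonds change lies before the transition state. How far has the breaking bond come there? Early or late is judged here by the bond order: the breaking bond has come 47% of its way at the transition state (early under 40%, late over 60%), which makes it central; the place on the way, in per cent of the stretch, is a second measure. What does C6-C9 measure at that point, and how high does the energy stand? 47% of the way along the stretch of the path in which the bonds change, the electronic energy at B3LYP-D3(BJ)/def2-SVP in the gas phase lies 33.9 kcal/mol above the minimum at the reactant end of the path; C6-C9 measures 2.17 Å (bond order 0.53). How high is the barrier? The calculation gives a barrier of 33.9 kcal/mol at B3LYP-D3(BJ)/def2-SVP in the gas phase, in electronic energy, above the minimum at the reactant end of the path. Beside it stands a barrier of 38.9 kcal/mol at ωB97M-V/def2-TZVP//B3LYP-D3(BJ)/def2-SVP in the gas phase, in electronic energy, above the minimum at the reactant end of the path. The transition state has the s-trans shape: the oxygen of the carbonyl group on C9 lies on the side of its bond to C9 away from the forming double bond N7-C9.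

Then the bond to read is C6-C9 once more. 99% of the way along the stretch of the path in which the bonds change, the electronic energy at B3LYP-D3(BJ)/def2-SVP in the gas phase lies 14.2 kcal/mol above the minimum at the reactant end of the path; C6-C9 measures 2.55 Å (bond order 0.11). The point at 99% of that stretch is not the path's end: its energy stands 24.6 kcal/mol above the minimum at the product end of the path. For the step as a whole, the calculation gives a -10.4 kcal/mol reaction energy at B3LYP-D3(BJ)/def2-SVP in the gas phase, in electronic energy, between the minima at the two ends of the path.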